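The starting molecule is a urea that carries, on one of its nitrogens, an ethyl carbon bearing a nitroso group. The product is a three-membered ring of two carbons and one nitrogen, with a methyl group on one ring carbon and an amino group and a nitrite ester on the other.

`C[CH:5](N[C:9](N)=[O:7])[N:4]=O>>C[CH:5]1N[C:9]1(N)[O:7][N:4]=O`

Two bonds form, C5-C9 and N4-O7, and one bond breaks, C5-N4.

Reactant end of the path, transition state, product end: in that order, the labelled atoms' IAO charges, at B3LYP-D3(BJ)/def2-SVP, in e: C5 0.07, -0.07, -0.03; N4 0.07, 0.20, 0.23; O7 -0.52, -0.48, -0.31; C9 0.51, 0.45, 0.36.

C5 is the carbon that holds the methyl group, the urea nitrogen and the nitroso group, and the calculation finds that the largest shift toward negative charge among the labelled atoms on the way to the transition state is C5's: 0.14 e. N4 is the nitrogen of the nitroso group, double bonded to its own oxygen and attached to that same carbon; for it, the largest shift toward positive charge among the labelled atoms on the way to the transition state is N4's: 0.13 e.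

Once more in the order reactant end of the path, transition state, product end, the bonds that change have these Wiberg orders (IAO basis, at B3LYP-D3(BJ)/def2-SVP): C5-C9 0.00, 0.59, 0.94; N4-O7 0.01, 0.51, 1.03; C5-N4 0.91, 0.19, 0.00; C9-O7 1.67, 1.17, 0.86.

C5-N4 ties the nitroso group to the carbon chain, and N4-O7 is the link from the nitroso nitrogen to the oxygen of the urea carbonyl group. In the computed structures, at the transition state C5-N4, which breaks, has gone through 80% of its change in bond order, the most among the bonds that form or break, and N4-O7, which forms, through 49%, the least.

The transition state has a single imaginary frequency of 416i cm-1; of the stretching of the three forming and breaking bonds in that mode C5-C9 makes up the largest share, 68%.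

Added up over the changing bonds that end at one atom, the Wiberg orders at the reactant end of the path, at the transition state and at the product end come to: C5 (C5-C9 and C5-N4): 0.91, 0.78, 0.94, lowest at the transition state; N4 (N4-O7 and C5-N4): 0.92, 0.70, 1.03, lowest at the transition state.

The four reacting atoms, the methyl-bearing carbon, the nitroso nitrogen and the carbon and oxygen of the carbonyl group, make up a ring of four atoms at the transition state. Getting the nitroso group across from carbon to oxygen while the small ring closes costs a barrier in electronic energy above the minimum at the reactant end of the path at ωB97M-V/def2-TZVP//B3LYP-D3(BJ)/def2-SVP in the gas phase that comes to 74.3 kcal/mol.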